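Two new bonds have to be made in `O=[C:5]=[CH:9]Cl.C1CO[CH:1]=[CH:7]C1>>O=[C:5]1[C@@H:9](Cl)[C@@H:1]2OCCC[C@H:7]12`: C9-C1 and C5-C7. No bond has to break outright. C9-C5 drops to a single bond, and C7-C1 drops to a single bond, so each partner gives up one bond between its reacting carbons, and each of those carbons gains one to the other partner.

Take the partners atom by atom. In the ketene `O=[C:5]=[CH:9]Cl`, C5 stands between two double bonds, one to oxygen and one to C9, and it carries no hydrogen. C9 carries the chlorine and one hydrogen. The step touches the double bond to C9 and leaves the carbon-oxygen double bond as it is. In `[CH:7]1=[CH:1]OCCC1`, a six-membered ring with one oxygen, C1 and C7 are the two carbons of the ring's double bond. C1 is bonded to the ring oxygen, and C7 to a methylene group of the ring.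

The labels fix the pairing. C9, the carbon with the chlorine, becomes bonded to C1, the carbon next to the ring oxygen, and the carbonyl carbon C5 becomes bonded to C7. Now trace the atoms in `O=[C:5]1[C@@H:9](Cl)[C@@H:1]2OCCC[C@H:7]12`: from C5 to C9, on to C1, on to C7, and back to C5. These four carbons make a four-membered ring, a cyclobutanone, fused to the six-membered ring along C1-C7. C9, C1 and C7 each keep one hydrogen and are stereocentres as drawn. Every atom of both partners is still present in the product, so the reaction is an addition.

How high is the barrier of this step?

No structure was relaxed in a solvent: each number there rests on single points at the gas-phase geometries and is set against the gas phase; energies are electronic, at B3LYP-D3(BJ)/def2-SVP, the barrier counted from the complex of the two partners; 0.5 kcal/mol or less counts as about the same. The calculation gives this step a barrier of 15.1 kcal/mol in the gas phase. In acetonitrile the conductor-like model lowers the barrier by 8.9 kcal/mol and SMD lowers it by 9.0 kcal/mol. In toluene the conductor-like model lowers the barrier by 4.5 kcal/mol and SMD lowers it by 4.3 kcal/mol. Of the two solvents in the conductor-like model, acetonitrile gives the lower barrier, by 4.4 kcal/mol. By charge is meant the IAO charge. The labelled atoms are C5 and C9 of the ketene and C1 and C7 of the ring, and at them C9-C1 and C5-C7 form while C9-C5 and C7-C1 drop to a single bond. Signs aside, the labelled atoms bear about as much charge at the transition state as at the reactant end of the path. Of every 100 steps computed alike whose labelled atoms bear about as much charge, signs aside, at the transition state, acetonitrile in the conductor-like model lowers the barrier in 51, leaves it about the same in 33 and raises it in 16: this step is one of the 51 with the lower barrier; in SMD acetonitrile lowers this step's barrier.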